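Start with the drawing, before any energy: `O=C1CC[N+:2](=[CH2:4])[N-:6]1.c1coc([C:7]#[CH:3])n1>>O=C1CC[N:2]2[CH2:4][CH:3]=[C:7](c3ncco3)[N:6]12`. The left-hand molecule is a five-membered ring with a carbonyl group and two methylene groups. N2 carries a positive formal charge and a double bond to the methylene end C4. N6 carries a negative formal charge, is bonded to N2 and sits next to the carbonyl carbon. In the alkyne, C3 is the terminal carbon with its hydrogen. C7 carries the oxazole ring, attached through the ring carbon between oxygen and nitrogen.

Now the bookkeeping. Two bonds form: C4-C3 and N6-C7. C4-N2 drops to a single bond, and C3-C7 drops to a double bond. Both formal charges are gone on the right. The bicyclic core of the product is two five-membered rings that share the nitrogen-nitrogen bond, and the oxazole ring is still attached to it.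

As drawn, from left to right, this step is a 1,3-dipolar cycloaddition of an azomethine imine to an alkyne.

The saddle point and the minima on both sides were optimised at B3LYP-D3(BJ)/def2-SVP in the gas phase. The other levels here are single points on those structures. So, for my later self, two questions. How high is the barrier between these two molecules? How far does that number differ from level to level?

For the numbers, what follows is electronic energy at B3LYP-D3(BJ)/def2-SVP in the gas phase, with each barrier counted from the separated molecules, wherever nothing else is named. On the level of the optimisation, the calculation finds a 2.1 kcal/mol barrier above the separated molecules, in electronic energy at B3LYP-D3(BJ)/def2-SVP in the gas phase. The first single point returns a 10.5 kcal/mol barrier above the separated molecules, in electronic energy at B3LYP/def2-SVP//B3LYP-D3(BJ)/def2-SVP in the gas phase. The second single point returns a 4.5 kcal/mol barrier above the separated molecules, in electronic energy at PBE0-D3(BJ)/def2-TZVP//B3LYP-D3(BJ)/def2-SVP in the gas phase. The third single point returns a 5.2 kcal/mol barrier above the separated molecules, in electronic energy at ωB97X-D/def2-SVP//B3LYP-D3(BJ)/def2-SVP in the gas phase.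

Next question: what does the whole step release, level by level? I keep the same sequence of levels here, so that I can read across the notes later. Going from the two molecules to the product, the optimisation's level has a -61.1 kcal/mol reaction energy between the separate, relaxed molecules of the two sides, in electronic energy at B3LYP-D3(BJ)/def2-SVP in the gas phase. The first single point has a -54.0 kcal/mol reaction energy between the separate, relaxed molecules of the two sides, in electronic energy at B3LYP/def2-SVP//B3LYP-D3(BJ)/def2-SVP in the gas phase. The second brings a -62.3 kcal/mol reaction energy between the separate, relaxed molecules of the two sides, in electronic energy at PBE0-D3(BJ)/def2-TZVP//B3LYP-D3(BJ)/def2-SVP in the gas phase. The third brings a -68.3 kcal/mol reaction energy between the separate, relaxed molecules of the two sides, in electronic energy at ωB97X-D/def2-SVP//B3LYP-D3(BJ)/def2-SVP in the gas phase.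

Back to the saddle point. How big is the step from the optimisation's level to each of the others? Taking the levels in the same sequence, from B3LYP-D3(BJ)/def2-SVP to B3LYP/def2-SVP//B3LYP-D3(BJ)/def2-SVP the barrier, counted from the separated molecules, rises by 8.4 kcal/mol; both barriers are in electronic energy in the gas phase. Next, from B3LYP-D3(BJ)/def2-SVP to PBE0-D3(BJ)/def2-TZVP//B3LYP-D3(BJ)/def2-SVP the barrier, counted from the separated molecules, rises by 2.4 kcal/mol; both barriers are in electronic energy in the gas phase. And for the third single point, from B3LYP-D3(BJ)/def2-SVP to ωB97X-D/def2-SVP//B3LYP-D3(BJ)/def2-SVP the barrier, counted from the separated molecules, rises by 3.1 kcal/mol; both barriers are in electronic energy in the gas phase.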